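In `COC[C@@H:1]([C:4](C)=[O:9])[SiH:6](C)C`, C1 carries a hydrogen, a methoxymethyl group and a dimethylsilyl group through Si6, and its neighbour C4 is a ketone carbon bearing a methyl group and the oxygen O9. Silicon and the carbonyl oxygen therefore stand on adjacent carbons, with C1 and C4 between them. The step as drawn is `COC[C@@H:1]([C:4](C)=[O:9])[SiH:6](C)C>>COC/[CH:1]=[C:4](\C)[O:9][SiH:6](C)C`. The step drawn here, read from left to right, is a 1,3-shift of a silyl group from carbon to oxygen.

On the right-hand side Si6 is bonded to O9, while C1 keeps its hydrogen and its methoxymethyl group. The Si6-O9 bond forms and the Si6-C1 bond breaks. C1-C4 rises to a double bond, and C4-O9 drops to a single bond.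

From the structures alone, one would expect a single unimolecular event. The forecaster pictured silicon bridging C1 and O9 at once. It reasoned that the carbonyl pi bond would have to break before the new silicon-oxygen bond had formed. The forecaster argued that no base or nucleophile would be at hand to activate silicon. It judged that the methoxymethyl group and the methyls on silicon would ease the climb only slightly. For the overall change, the forecaster reasoned that the silicon-oxygen bond would be considerably stronger than the silicon-carbon bond. That gain was expected to outweigh the loss of the carbonyl pi bond, so the step should be clearly downhill.

A convention comes ahead of any number: unless something else is named, an energy here is an electronic energy at ωB97M-V/def2-TZVP on geometries from B3LYP-D3(BJ)/def2-SVP in the gas phase, and a barrier is counted from the reactant at its lowest located minimum. On that footing the calculation arrives at a barrier in electronic energy above the reactant at its lowest located minimum at ωB97M-V/def2-TZVP//B3LYP-D3(BJ)/def2-SVP in the gas phase that comes to 30.2 kcal/mol. The blind forecast of 37.0 kcal/mol for the barrier in electronic energy above the reactant at its lowest located minimum at ωB97M-V/def2-TZVP//B3LYP-D3(BJ)/def2-SVP in the gas phase lies 6.8 kcal/mol over the calculated value.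

The count can also begin elsewhere. The minimum at the reactant end of the path is a starting point of its own, and it yields a barrier in electronic energy above the minimum at the reactant end of the path at ωB97M-V/def2-TZVP//B3LYP-D3(BJ)/def2-SVP in the gas phase that comes to 27.1 kcal/mol.

The choice of method is the next variable, with the structures held unchanged: the barrier in electronic energy above the reactant at its lowest located minimum in the gas phase, always with the saddle point and the minima on both sides as optimised at B3LYP-D3(BJ)/def2-SVP, comes to 33.3 kcal/mol at B3LYP-D3(BJ)/def2-SVP, 31.6 kcal/mol at B3LYP-D3(BJ)/def2-TZVP, 31.9 kcal/mol at PBE0-D3(BJ)/def2-SVP, 32.3 kcal/mol at ωB97X-D/def2-TZVP and 30.2 kcal/mol at ωB97M-V/def2-TZVP. Measured against the level of the geometries, going from B3LYP-D3(BJ)/def2-SVP to B3LYP-D3(BJ)/def2-TZVP//B3LYP-D3(BJ)/def2-SVP, in electronic energy in the gas phase, lowers the barrier, counted from the reactant at its lowest located minimum, by 1.7 kcal/mol. Likewise, going from B3LYP-D3(BJ)/def2-SVP to PBE0-D3(BJ)/def2-SVP//B3LYP-D3(BJ)/def2-SVP, in electronic energy in the gas phase, lowers the barrier, counted from the reactant at its lowest located minimum, by 1.4 kcal/mol. The remaining comparison is of the same kind: going from B3LYP-D3(BJ)/def2-SVP to ωB97X-D/def2-TZVP//B3LYP-D3(BJ)/def2-SVP, in electronic energy in the gas phase, moves the barrier, counted from the reactant at its lowest located minimum, by 1.0 kcal/mol, which counts as about the same.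

Continuum treatments of a surrounding medium come last. In the first pair of these calculations, going from the gas phase to a conductor-like polarizable continuum model of acetonitrile at B3LYP-D3(BJ)/def2-SVP, in electronic energy, moves the barrier, counted from the reactant at its lowest located minimum, by 0.0 kcal/mol, which counts as about the same, and going from the gas phase to the SMD (solvation model based on density) continuum model of acetonitrile at B3LYP-D3(BJ)/def2-SVP, in electronic energy, moves the barrier, counted from the reactant at its lowest located minimum, by 0.2 kcal/mol, which counts as about the same. In the second pair, going from the gas phase to a conductor-like polarizable continuum model of toluene at B3LYP-D3(BJ)/def2-SVP, in electronic energy, moves the barrier, counted from the reactant at its lowest located minimum, by 0.0 kcal/mol, which counts as about the same, and going from the gas phase to the SMD (solvation model based on density) continuum model of toluene at B3LYP-D3(BJ)/def2-SVP, in electronic energy, moves the barrier, counted from the reactant at its lowest located minimum, by 0.1 kcal/mol, which counts as about the same.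

The step ends on a reaction energy in electronic energy between the minima at the two ends of the path at ωB97M-V/def2-TZVP//B3LYP-D3(BJ)/def2-SVP in the gas phase that comes to -9.7 kcal/mol. Alongside it stands a reaction energy in electronic energy between the minima at the two ends of the path at B3LYP-D3(BJ)/def2-SVP in the gas phase that comes to -8.5 kcal/mol. Finally comes a reaction energy in electronic energy between the separate, relaxed molecules of the two sides at ωB97M-V/def2-TZVP//B3LYP-D3(BJ)/def2-SVP in the gas phase that comes to -6.6 kcal/mol. The blind forecast of -13.0 kcal/mol for the reaction energy in electronic energy between the separate, relaxed molecules of the two sides at ωB97M-V/def2-TZVP//B3LYP-D3(BJ)/def2-SVP in the gas phase lies 6.4 kcal/mol under the calculated value.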